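`C[C:1](=[O:3])[C:4](C1OCCO1)=[C:8]=[O:6].[CH2:10]=[O:5]>>C[C:1]1=[C:4](C2OCCO2)[C:8](=[O:6])[O:5][CH2:10][O:3]1`

`C[C:1](=[O:3])[C:4](c1ccccn1)=[C:8]=[O:6].[CH2:10]=[O:5]>>C[C:1]1=[C:4](c2ccccn2)[C:8](=[O:6])[O:5][CH2:10][O:3]1`

One class holds both reactions shown: taken from left to right as drawn, either one is a [4+2] cycloaddition of an alpha-oxoketene with a carbonyl compound to a 1,3-dioxin-4-one.

The single change between the two structures is the group on C4: a 1,3-dioxolan-2-yl ring in the 1,3-dioxolan-2-yl member, a 2-pyridyl ring in the 2-pyridyl member. On the left-hand side of each reaction stand two molecules. One is the alpha-oxoketene, in which C4 is bonded to the acetyl carbon C1, which carries O3, and is double-bonded to C8, itself double-bonded to O6. The other is formaldehyde, with its double bond C10-O5. On the right-hand side stands one molecule, built on a six-membered ring of C1, C4, C8, O5, C10 and O3, with O6 outside the ring as the carbonyl oxygen on C8. In both reactions O3-C10 forms and C8-O5 forms. C1-C4 rises to a double bond. O3-C1 drops to a single bond, C4-C8 drops to a single bond and C10-O5 drops to a single bond. The changed group stands on C4 on both sides: C4 is itself an atom whose bonds change, bonded to C1 and C8, and it takes part in neither new bond.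

Reaction energies are ranked with their signs, the more negative being the lower, and not ranked at 1.0 kcal/mol or less apart; reactants and products keep the structures optimised at B3LYP-D3(BJ)/def2-SVP, where their harmonic frequencies are computed as well; right-hand side less left-hand side, taken between the separate, relaxed molecules of the two sides: that is either member's reaction energy; only the kind of energy changes; level and medium stay B3LYP-D3(BJ)/def2-SVP and the gas phase; the conditions behind a free energy are an ideal gas at 1 atm for each molecule, and 298.15 K; two molecules end as one in both reactions: translation and rotation are given up for vibration, a loss of entropy that the free energy counts and the electronic energy does not.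

In electronic energy the reaction energy of the 1,3-dioxolan-2-yl member is -37.0 kcal/mol and that of the 2-pyridyl member -35.0 kcal/mol; the difference comes to 2.0 kcal/mol, and the lower value belongs to the 1,3-dioxolan-2-yl member.

The reaction energies in free energy are -18.5 kcal/mol (the 1,3-dioxolan-2-yl member) and -15.6 kcal/mol (the 2-pyridyl member): the 1,3-dioxolan-2-yl member is lower in reaction energy by 2.9 kcal/mol.

The difference, the 2-pyridyl member's reaction energy less the 1,3-dioxolan-2-yl member's, is what a formal exchange would cost or give: the 2-pyridyl member's reaction forwards together with the 1,3-dioxolan-2-yl member's backwards.

On going from electronic energy to free energy the reaction energy of the 1,3-dioxolan-2-yl member shifts by +18.5 kcal/mol, the one of the 2-pyridyl member by +19.4 kcal/mol; the difference reads +2.0 kcal/mol in electronic energy and +2.9 kcal/mol in free energy and so changes by 0.9 kcal/mol.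

The count for this class covers 824 pairs built from 468 reactions: a pair's difference changes by a median of 0.4 kcal/mol, against 19.7 kcal/mol for a reaction energy alone, both as sizes; in eight pairs out of ten the change is 0.8 kcal/mol or less; a lower member is named in electronic energy in 551 pairs; in free energy that member stays lower in 498, gives way in 3, and the call is too close in 50; that count includes this pair.

Given a further pair from this class, the difference in electronic energy serves as the estimate in free energy, to within 0.8 kcal/mol eight times out of ten; of the 551 ranked pairs the ranking survives in 498; one reaction energy alone shifts by 19.7 kcal/mol in the median, at least double the 0.4 kcal/mol of a difference; the 0.8 kcal/mol reflects how the differences scatter, not how accurate the harmonic treatment is.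

This pair: a change of 0.9 kcal/mol in the difference, outside the 0.8 kcal/mol that covers eight pairs in ten; the 1,3-dioxolan-2-yl member stays the lower member, in electronic energy and in free energy.

How often such an estimate holds was counted on some computed cases of the class; for further cases it may hold less often.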